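The bonds to be made and broken in `C#[C:4][CH2:6][N:2]1C[CH2:3]1>>C1[N+:2]([CH2-:6])=[CH:3]1.C#[CH:4]` are C4-H3, C4-C6 and C3-H3: which of them forms, which break, and what barrier does the step carry?

Sorted by what happens to the bonds, this step stands with steps that start from one molecule, from two public data sets, recomputed at one level, in which likewise a carbon-hydrogen bond forms, a carbon-carbon bond breaks, a carbon-hydrogen bond breaks and a carbon-nitrogen single bond becomes a double bond. In the steps of one class the same bonds change and the same ones share an atom; the members have at most 10 non-hydrogen atoms.

C4-H3 forms; C4-C6 and C3-H3 break. The reactant `C#[C:4][CH2:6][N:2]1C[CH2:3]1` is an aziridine, a three-membered ring of N2, C3 and a further methylene carbon. On N2 stands C6, a methylene carbon, and C6 carries C4, the inner carbon of a terminal alkyne. C3 is a ring methylene carbon that bears H3 and one other hydrogen. C3 and C4 stand three bonds apart, through N2 and C6. H3 passes from C3 to C4, the carbon that has lost C6. One molecule gives two: `C#[CH:4]`, acetylene, in which C4 now bears the former H3, and `[CH2-:6][N+:2]1=[CH:3]C1`. In that second product C3 bears one hydrogen and a double bond to the ring nitrogen, N2 bears a formal positive charge, and C6, a methylene end on N2, bears a formal negative charge.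

In this class one molecule passes through the saddle point; level, geometries and harmonic frequencies: B3LYP-D3(BJ)/def2-SVP, gas phase; both barriers count from the minimum at the reactant end of the path. A barrier with zero-point energy is the electronic barrier plus the change in the energy that vibrations retain at absolute zero. This step's barrier: 75.6 kcal/mol in electronic energy, 71.1 kcal/mol with zero-point energy; the correction is -4.5 kcal/mol. -5.8 kcal/mol is the median correction over 69 of the class's steps, and -6.5 kcal/mol to -4.4 kcal/mol holds four in five of them; the step told here lies inside that range. On a further step of the class take 5.8 kcal/mol off the electronic barrier and keep a margin of 1.4 kcal/mol: that held in at least four of five counted steps. 75.6 kcal/mol less 5.8 kcal/mol leaves 69.8 kcal/mol; computed: 71.1 kcal/mol; the gap, 1.3 kcal/mol, lies inside the margin. B3LYP-D3(BJ)/def2-SVP puts this step's electronic barrier too low: on the same geometries ωB97M-V/def2-TZVP gives 84.0 kcal/mol.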